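`CC(=O)c1ccc([C@:4]2(C(F)(F)F)[CH2:2][C:5](=O)[O:8]2)cc1`

The bonds to watch are C2-C5, C4-O8, C2-C4 and O8-C5, in this reaction: `CC(=O)c1ccc([C@:4]2(C(F)(F)F)[CH2:2][C:5](=O)[O:8]2)cc1>>CC(=O)c1ccc([C:4](C(F)(F)F)=[CH2:2])cc1.O=[C:5]=[O:8]`. The step drawn here, read from left to right, is a loss of carbon dioxide from a beta-lactone ([2+2] cycloreversion to an alkene).

Start with the lactone on the left, `CC(=O)c1ccc([C@:4]2(C(F)(F)F)[CH2:2][C:5](=O)[O:8]2)cc1`. Its ring has four atoms, joined in the order C4, C2, C5, O8 and back to C4. C2 is a methylene carbon with two hydrogens. C5 is the carbonyl carbon of the ring's ester group, and its doubly bonded oxygen stands outside the ring. O8 is the ring oxygen, bonded to C5 and to C4. C4 is the atom with the substituents: besides C2 and O8 it bears a trifluoromethyl group and a benzene ring, and it is a stereocentre as drawn. That benzene ring carries an acetyl group para to C4.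

Now the changes, bond by bond. Two bonds break. C2-C5 breaks. C4-O8 breaks. These two are ring bonds that share no atom. The other two ring bonds stay in place and change their order: C2-C4 rises to a double bond, and O8-C5 rises to a double bond. Read along the ring, the two bonds that break alternate with the two that gain order.

Then count neighbours. C2 starts with C4, C5 and its two hydrogens, and ends with C4 and the two hydrogens. C5 starts with C2, O8 and the carbonyl oxygen, and ends with O8 and the carbonyl oxygen. C4 starts with four neighbours and ends with three, as one carbon of a double bond.

The right-hand side follows from that. C4 and C2 make up the alkene `[CH2:2]=[C:4](c1ccc(C(C)=O)cc1)C(F)(F)F`, with the trifluoromethyl group and the benzene ring on C4 and a methylene end at C2. C5, O8 and the carbonyl oxygen make up `O=C=O`. No hydrogen moves, and the acetyl group comes through unchanged. One molecule on the left becomes two on the right.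

At B3LYP-D3(BJ)/def2-SVP in the gas phase: electronic energies, counted from the minimum at the reactant end of the path; a bond's progress is the share made of its change in Wiberg bond order between the path's two ends. 38.2 kcal/mol up to the saddle point, -15.0 kcal/mol from end to end of the path. At the saddle point C2-C5 measures 1.73 Å (bond order 0.61) and C4-O8 measures 2.22 Å (bond order 0.16). At the saddle point the two breaking bonds have come 59% of their way on the mean; its class, 142 steps computed alike, has a median of 59%, with eight of ten from 57% to 60%: this step lies at that median. Of these steps the half with a reaction energy of -14.7 kcal/mol or under has its saddle points at a median of 59%, the other half at 59%: within a point of each other: in this class the two halves do not part; this step is of the more downhill half. Its class beside two others computed alike, in the order of their median reaction energies; each gives that median and the median of how far the bonds have come at the saddle points: a 1,3-dipolar cycloaddition of a nitrile imine to an alkene, 273 steps: -56.0 kcal/mol, 23%; this step's class, 142 steps: -14.7 kcal/mol, 59%; a loss of carbon dioxide from a 1,3,4-oxathiazol-2-one to a nitrile sulfide, 44 steps: +8.6 kcal/mol, 62%. Of every 100 steps of this step's class 0 have the bond in C2-C5's place further along at the saddle point, 98 the one in C4-O8's place, and in 2 the two are level or no call can be made; in this step C4-O8 is the further along. A next step of this step's class has 2 points to allow for around the class's median: eight of ten or more of its steps keep within that. On the same geometries the more reliable ωB97M-V/def2-TZVP gives this step a barrier of 46.3 kcal/mol. At ωB97M-V/def2-TZVP the median reaction energy for the loss of carbon dioxide from a 1,3,4-oxathiazol-2-one to a nitrile sulfide would be about +18 kcal/mol in place of +8.6 kcal/mol.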